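Notes to self on the aziridine pair. Start with what is drawn. The formyl member is `[CH3:4][N:6]1C[C@H:9]1C=O`, the acetyl member is `CC(=O)[C@@H:9]1C[N:6]1[CH3:4]`. Both are three-membered rings holding N6 and C9, with a methyl group on N6 whose carbon is C4. C9 carries H9 and the carbonyl group. The one change sits on the carbonyl carbon, which is the neighbour of C9: a hydrogen there in one case, a methyl group in the other. That puts the change next to a reacting atom and one bond away from C9 itself.

What has to happen, written out for the formyl case: `O=C[C@@H:9]1C[N:6]1[CH3:4]>>[O-]C=[C:9]1C[N+:6]1=[CH2:4].[H][H]`. C4-H4 breaks, C9-H9 breaks, and H4-H9 forms as a hydrogen molecule leaves. The reacting atoms H4, C4, N6, C9 and H9 make a ring of five atoms at the transition state. The product `[CH2:4]=[N+:6]1C[C:9]1=C[O-]` is drawn with a positive nitrogen and a negative oxygen, and C4-N6 rises to a double bond, as does the bond from C9 to the carbonyl carbon, while the carbon-oxygen double bond drops to a single bond.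

From the structures alone, the forecaster reasoned that C9 would take on enolate character on the way up, with negative charge passed on to the carbonyl oxygen. It thought the formyl group should accept that charge better, and that the methyl of the acetyl group would push electron density toward the carbonyl carbon. The forecaster held that the methyl group might give something back through the more substituted double bond, so that the gap should be small. On balance the formyl member was expected to have the lower barrier.

Now the energies, with the convention stated once: barriers are counted from the minimum at the reactant end of the path; unless something else is named they are given in electronic energy, in the gas phase, at ωB97M-V/def2-TZVP//B3LYP-D3(BJ)/def2-SVP. For the effect of the change, the calculation gives that the barrier in electronic energy above the minimum at the reactant end of the path at ωB97M-V/def2-TZVP//B3LYP-D3(BJ)/def2-SVP in the gas phase of the acetyl member and that of the formyl member lie 0.0 kcal/mol apart, which counts as about the same. On the two barriers: the blind forecast that the formyl member would have the lower barrier does not hold: the barrier in electronic energy above the minimum at the reactant end of the path at ωB97M-V/def2-TZVP//B3LYP-D3(BJ)/def2-SVP in the gas phase for the formyl member, 86.7 kcal/mol, and that for the acetyl member, 86.7 kcal/mol, are about the same.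

Next, the two transition states. One definition beforehand: by bond order is meant the Wiberg bond order in the IAO basis, at B3LYP-D3(BJ)/def2-SVP. C9 is the atom beside the change. C9-H9 is the bond to ask about at the start. In the calculation, C9-H9 at the transition state of the formyl member, 1.70 Å, is shorter than C4-H4, 1.78 Å, and C9-H9 and C4-H4 are about equally far along at the transition state of the formyl member. Turning to the other member, C9-H9 at the transition state of the acetyl member, 1.70 Å, is shorter than C4-H4, 1.80 Å, and C4-H4 and C9-H9 are about equally far along at the transition state of the acetyl member. Also, at the transition state of the acetyl member, C9-H9 and H4-H9 are about equally far along. Setting the pair side by side, the calculation finds that the two members are about the same in the H4-H9 distance, the C4-H4 distance, the C9-H9 distance, the share of its change in bond order that H4-H9 has made, the share of its change in bond order that C4-H4 has made and the share of its change in bond order that C9-H9 has made, all at the transition state. On position along the path, the transition state is late in both members. Where the step ends: the calculation gives that the reaction energy in electronic energy between the minima at the two ends of the path at ωB97M-V/def2-TZVP//B3LYP-D3(BJ)/def2-SVP in the gas phase for the formyl member, 70.1 kcal/mol, and that for the acetyl member, 70.6 kcal/mol, are about the same.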